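Notes to self on this cycloaddition, starting from the drawing. `[CH2:7]=[NH+:5][CH2-:4]` is a three-atom chain: the methylene ends C4 and C7 flank N5, which carries one hydrogen and a formal plus charge, and C4 carries the formal minus charge. Each end has two hydrogens beside its bond to N5. The partner is `C[C:8](C)=[CH:9]OC(F)(F)F`, with the double bond C8-C9: C8 bears two methyl groups, and C9 bears one hydrogen and the trifluoromethoxy group.

Drawn in full, the step is `[CH2:7]=[NH+:5][CH2-:4].C[C:8](C)=[CH:9]OC(F)(F)F>>C[C:8]1(C)[CH2:7][NH:5][CH2:4][C@@H:9]1OC(F)(F)F`. C7-C8 forms and C4-C9 forms, closing a ring of five atoms: N5, C4, C9, C8 and C7. C8-C9 drops to a single bond. C7-N5 drops to a single bond too.

Where is the fork, then? Both paths make the same two bonds, and they part by name: endo and exo, with the trifluoromethoxy group as the reference group. The endo path ends at `C[C:8]1(C)[CH2:7][NH:5][CH2:4][C@@H:9]1OC(F)(F)F`, the exo path at `C[C:8]1(C)[CH2:7][NH:5][CH2:4][C@H:9]1OC(F)(F)F`. The two drawings are mirror images, and the configuration drawn at C9 is arbitrary: each path gives both enantiomers.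

What should that difference in name do to the barriers? The forecaster reasoned that the hydrogens on C4 and C7 gave the three-atom partner no substituent to set the two arrangements apart. It thought that the two methyl groups on C8 would behave identically on both paths. The forecaster expected that the trifluoromethoxy group would rotate out of the way in either case. The two saddle points should then lie nearly level in energy.

What follows is electronic energy at ωB97M-V/def2-TZVP on geometries from B3LYP-D3(BJ)/def2-SVP in the gas phase, with each barrier counted from the separated molecules, wherever nothing else is named. The blind forecast that the two barriers would come out about the same holds: the barrier in electronic energy above the separated molecules at ωB97M-V/def2-TZVP//B3LYP-D3(BJ)/def2-SVP in the gas phase on the exo path, 1.9 kcal/mol, and that on the endo path, 2.7 kcal/mol, are about the same.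

How far have the bonds come at these two saddle points? By bond order is meant the Wiberg bond order in the IAO basis, at B3LYP-D3(BJ)/def2-SVP. In each, the reacting atoms form a ring of five atoms. On the endo path, C4-C9 and C7-C8 are about equally far along at the endo transition state. On the exo path, C7-C8 and C4-C9 are about equally far along at the exo transition state. As for the place of the saddle points along the way, the transition state is early in both paths. Set side by side, the two paths are about the same in the mean share of their change in bond order that the two forming bonds have made, the share of its change in bond order that C7-C8 has made, the share of its change in bond order that C4-C9 has made and the synchronicity, all at the transition state.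

Now the two barriers as a pair: the barrier in electronic energy above the separated molecules at ωB97M-V/def2-TZVP//B3LYP-D3(BJ)/def2-SVP in the gas phase of the endo path and that of the exo path lie 0.8 kcal/mol apart, which counts as about the same. For the verdict, the exo path and the endo path lie too close to name a winner.

The two products come next: the reaction energy in electronic energy between the separate, relaxed molecules of the two sides at ωB97M-V/def2-TZVP//B3LYP-D3(BJ)/def2-SVP in the gas phase on the exo path, -72.4 kcal/mol, and that on the endo path, -72.9 kcal/mol, are about the same. The gap between these enantiomers can only come from the conformers computed.

One further pair of barriers comes from the geometry calculation itself: the barrier in electronic energy above the separated molecules at B3LYP-D3(BJ)/def2-SVP in the gas phase on the exo path, -0.3 kcal/mol, and that on the endo path, 0.5 kcal/mol, are about the same.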